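The bonds to be made and broken are read from the drawn reaction `CC#[C:4][C:6](C)(C)[C-:5]=[NH2+:7]>>CC#[C:4][C:5]([NH2:7])=[C:6](C)C`: C5-C4 has to form and C6-C4 has to break. The bonds that change in this step: a carbon-carbon bond forms, a carbon-carbon bond breaks, a carbon-carbon single bond becomes a double bond and a carbon-nitrogen double bond becomes a single bond; the members of its class, steps that start from one molecule, drawn from a public data set and recomputed here, share this pattern. The class takes in which changing bonds share an atom and leaves out all else in a structure; in size the members go up to 10 non-hydrogen atoms. In the reactant the labelled atoms run as a chain from C4 through C6 and C5 to N7. C4 is one end of a carbon-carbon triple bond whose other end carries a methyl group. C6 is a quaternary carbon that bears two methyl groups besides C4 and C5. C5 carries a formal negative charge, bears no hydrogen and is double-bonded to N7. N7 bears two hydrogens and a formal positive charge. The propynyl group, attached through C4, passes from C6 to the neighbouring C5. In the same step C5-N7 drops to a single bond and C5-C6 rises to a double bond. At the saddle point three of the four labelled atoms form a ring, and the other labelled atom lies outside it. The product is neutral: C5 now bears an amino group and the propynyl group along with its double bond to C6, and C6 carries the two methyl groups. Electronic energies in the gas phase, barriers from the minimum at the reactant end of the path; both levels on geometries from B3LYP-D3(BJ)/def2-SVP. This step's barrier reads 28.8 kcal/mol at B3LYP/def2-SVP and 29.2 kcal/mol at B3LYP-D3(BJ)/def2-SVP, a move by +0.4 kcal/mol. That move has a median of +0.2 kcal/mol in its class (137 steps computed alike) and runs from -0.4 kcal/mol to +0.6 kcal/mol in eight of ten: this step lies inside that span. In the median the class hardly moves, by +0.2 kcal/mol: what matters is the allowance; take the barrier at B3LYP/def2-SVP of a next step computed alike and add the median of its class; the barrier at B3LYP-D3(BJ)/def2-SVP should lie within 0.6 kcal/mol of that: eight of ten or more of the counted steps lay inside. If nothing is added, this step's barrier at B3LYP/def2-SVP is 0.4 kcal/mol off the one at B3LYP-D3(BJ)/def2-SVP; the class's median added gives a sum of 29.0 kcal/mol, 0.2 kcal/mol away: within the allowance. The 137 steps counted include this step.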